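Which bonds have to be made and which have to change in `FC(F)(F)c1ccc([N:1]=[N+:6]=[N-:7])cc1.COC[C:9]#[CH:4]>>COC[c:9]1[n:7][n:6][n:1](-c2ccc(C(F)(F)F)cc2)[cH:4]1`, and what barrier does this step have?

The step drawn here, read from left to right, is a 1,3-dipolar cycloaddition of an azide to an alkyne.

Two bonds have to be made, N1-C4 and N7-C9, and no bond is drawn as broken. Three bonds already present in the reactants are drawn differently on the two sides. N1-N6 and N6-N7 are double bonds in the azide and aromatic ring bonds in the product; C4-C9 is a triple bond in the alkyne and an aromatic ring bond in the product.

The azide `[N-:7]=[N+:6]=[N:1]c1ccc(C(F)(F)F)cc1` is a chain of three nitrogens. N1 is the end bonded to a benzene ring, and it is doubly bonded to N6. N6 carries a formal positive charge. N7, the other end of the chain, carries a formal negative charge and bears no substituent. The benzene ring has a trifluoromethyl group para to N1.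

The alkyne `[CH:4]#[C:9]COC` is terminal: C4 bears one hydrogen, and C9 bears a methoxymethyl group, a methylene carbon joined through oxygen to a methyl group. As drawn, N1 pairs with C4 and N7 pairs with C9. No bond of the benzene ring, the trifluoromethyl group or the methoxymethyl group is among those that change.

The two new bonds close a five-membered ring of three nitrogens and two carbons, with no formal charges drawn on it; the aryl group stands on N1, the methoxymethyl group on C9 and the hydrogen on C4.

Geometries from B3LYP-D3(BJ)/def2-SVP; on them electronic energies in the gas phase, barriers from the separated molecules.

This step's barrier is 21.3 kcal/mol at M06-2X/def2-TZVP and 18.7 kcal/mol at ωB97M-V/def2-TZVP: it moves by -2.6 kcal/mol.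

Among the 131 steps of its class computed alike the median move is -2.7 kcal/mol; between -3.2 kcal/mol and -2.3 kcal/mol lie eight of ten: this step lies inside that span.

In eight of ten or more of these steps the class's median, added to the barrier at M06-2X/def2-TZVP, gave the barrier at ωB97M-V/def2-TZVP to within 0.5 kcal/mol: on a next step of the class computed alike allow for that much.

On this step itself 21.3 kcal/mol with the median added gives 18.6 kcal/mol, 0.1 kcal/mol from the 18.7 kcal/mol at ωB97M-V/def2-TZVP: within that allowance; taken as it is, the barrier at M06-2X/def2-TZVP misses that at ωB97M-V/def2-TZVP by 2.6 kcal/mol; this step is one of the 131 steps counted.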